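`CC(C)/[CH:9]=[S+:1]/[O-:2].c1ccc(C[C:8]#[CH:3])nc1`

The ring of atoms in which the bonds change at the transition state has five members, C9, S1, O2, C3 and C8, in the reaction `CC(C)/[CH:9]=[S+:1]/[O-:2].c1ccc(C[C:8]#[CH:3])nc1>>CC(C)[C@H:9]1[S:1][O:2][CH:3]=[C:8]1Cc1ccccn1`. Three of these atoms belong to the sulfur-containing molecule, a chain in which C9 is doubly bonded to S1 and S1 carries O2, with a formal positive charge on S1 and a formal negative charge on O2. C9 bears one hydrogen and an isopropyl group. The other two atoms belong to the second molecule, in which C8 and C3 are joined by a triple bond. C3 stands at the end of the chain and bears one hydrogen. C8 bears a methylene group, and this methylene group is attached to a pyridine ring at the carbon next to the ring nitrogen. Two bonds form: C9-C8 forms between the carbon end of the sulfur-containing chain and the inner carbon of the triple bond, and O2-C3 forms between the oxygen end and the terminal carbon. C9-S1 drops to a single bond. The product holds a new ring of five atoms, in which S1 stands between C9 and O2 with no formal charge and C8-C3, drawn triple in the reactant, is a double bond. C9 is now a stereocentre, drawn with one configuration.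

36 reactions that we have computed ourselves make up a card (a summary in numbers, counted over reactions of one class) of this reaction's class: each is, as drawn, a 1,3-dipolar cycloaddition of a sulfine (a thiocarbonyl oxide) to an alkyne; these reactions all pair a thiocarbonyl S-oxide with a terminal alkyne; for each the path counted is the one that bonds the substituted carbon of the alkyne to the carbon end of the dipole. Energies are electronic energies at ωB97M-V/def2-TZVP//B3LYP-D3(BJ)/def2-SVP in the gas phase; a barrier counts from the separated molecules. On the card the middle eight tenths of the barriers run from 17.3 kcal/mol to 25.4 kcal/mol, around a median of 22.4 kcal/mol. With each member left out in turn, the median of the others misses its barrier by 3.2 kcal/mol on the mean and comes within two kcal/mol for 31% of them. Left out in its turn, this reaction is given 23.0 kcal/mol. For this reaction the calculation gives a barrier of 21.2 kcal/mol. This reaction's barrier falls inside the span of eight of ten of the card's barriers. The estimate came out 1.8 kcal/mol too high, a miss smaller than the card's mean error of 3.2 kcal/mol. At the saddle point, in eight of ten of the card's reactions C9-C8 measures between 2.26 Å and 2.40 Å; the card's estimate is 2.32 Å, the calculated length 2.27 Å; in eight of ten of the card's reactions O2-C3 measures between 1.99 Å and 2.11 Å; the card's estimate is 2.05 Å, the calculated length 2.07 Å.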